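`[RhH:5]<-1(<-[P](C2CCCCC2)(C2CCCCC2)C2CCCCC2)(<-[C-]#[O+])(<-[CH2:3]=[CH:2]1Cn1c2c(cc(cc2)[N+](=O)[O-])c(=O)n1Cc1ccccc1)<-[C-:4]#[O+]`

Start with the organic partner: an allyl group on one nitrogen of a fused heterocycle, whose neighbouring nitrogen carries a benzyl group and whose benzene ring carries a nitro group, held side-on to Rh5 through C2 and C3.

`[RhH:5]<-1(<-[P](C2CCCCC2)(C2CCCCC2)C2CCCCC2)(<-[C-]#[O+])(<-[CH2:3]=[CH:2]1Cn1c2c(cc(cc2)[N+](=O)[O-])c(=O)n1Cc1ccccc1)<-[C-:4]#[O+]>>[Rh:5](<-[C-]#[O+])(<-[P](C1CCCCC1)(C1CCCCC1)C1CCCCC1)([C@H:2]([CH3:3])Cn1n(Cc2ccccc2)c(c2c1ccc(c2)[N+](=O)[O-])=O)<-[C-:4]#[O+]`

What else sits on the metal? H5 is there as a hydride. The ligands on Rh5 at the start include tricyclohexylphosphine and two carbon monoxide ligands. What happens here is an insertion of an alkene into a rhodium-hydrogen bond that gives the branched alkyl. In the drawing C3-H5 forms while Rh5-H5 and Rh5-C3 break. OrbMol v2 (a neural network potential) yielded the geometries and energies. At the start the alkene lies across the line from Rh5 to H5, so its turn is part of the climb. This is one step of the cycle, from a complex taken as formed.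

A forecaster, given the structures, the kind of step and a remark on the starting form but no number, took the metal for a saturated hydride with two strongly accepting carbonyls and a strongly donating phosphine, and judged the alkene fairly loosely held. It reasoned that the alkene first had to turn into the plane containing Rh5 and H5, and that this turn used part of the barrier, but mistakenly put this down to the carbonyls losing some back-bonding overlap, when it is the alkene that loses it. As H5 moved to the terminal carbon and the metal slid onto C2, the heterocycle came near the metal and the large phosphine, which it took to raise the barrier above that of the linear path. It gave the electron-withdrawing nitrogen only a mild helping role at C2. For the product it pictured a roughly square-planar alkyl, in which new strong bonds were offset by crowding and a lost coordination site, and it therefore chose a step slightly uphill. It also pictured an early-looking saddle point, with the metal-hydrogen bond barely stretched and the new carbon-hydrogen distance still long.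

OrbMol v2 was fitted to ωB97M-V/def2-TZVPD, and a small network trained at this level on similar steps corrected its electronic energies. What does the step cost? The zero is the starting minimum, in gas-phase electronic energy. The calculation finds a climb of 19.0 kcal/mol to the saddle point. The path was followed from a single starting conformer. The guess for the barrier, 12.5 kcal/mol, turned out 6.5 kcal/mol too low. Counted from the start, the final form is 4.5 kcal/mol lower. The guess of 1.5 kcal/mol for end minus start turned out 6.0 kcal/mol too high.

What does the saddle point look like? C3-H5 moves from 1.58 Å at the transition state to 1.09 Å in the product form. The guess of 1.72 Å for C3-H5 at the saddle ended up 0.14 Å too long. Rh5-H5 moves from 1.56 Å in the reactant form to 1.62 Å at the transition state. On Rh5-H5 at the transition state the forecaster said 1.64 Å, which is 0.02 Å too long. Rh5-C3 is 2.19 Å at the saddle, and at the transition state Rh5-C2 reads 2.11 Å. At the transition state the angle C2-Rh5-H5 comes to 75°, and the angle Rh5-H5-C3 measures 86° in the transition structure. In the reactant form C2-C3 is 1.41 Å, at the transition state 1.45 Å, in the product form 1.54 Å. Rh5-C4 measures 1.95 Å in the transition state, against 1.92 Å in the reactant form and 1.88 Å in the product form.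

What stays outside these figures? Forms with the ligands rearranged were not computed, and the electronic energies contain no zero-point energy, while a hydrogen moves in this step.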